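Question: for the ring closure `C/[N:3]=[C:4](N)/[C:7](C)=[CH:1]/N>>C[N:3]1[C:4](N)=[C:7](C)[C@H:1]1N`, how does the barrier respond when the level is changed on a fixed set of geometries?

Start from the reactant as drawn, `C/[N:3]=[C:4](N)/[C:7](C)=[CH:1]/N`. N3 carries a methyl group and is doubly bonded to C4. C4 bears an amino group and is singly bonded to C7. C7 carries a methyl group and is doubly bonded to C1, and C1 holds one hydrogen and an amino group of its own. The chain N3, C4, C7, C1 is thus a run of four atoms with a double bond at each end. In the product `C[N:3]1[C:4](N)=[C:7](C)[C@H:1]1N` the two ends of that chain are joined. The bond C1-N3 forms. The bond C7-C1 drops to a single bond, C4-C7 rises to a double bond, and C4-N3 drops to a single bond. C1 becomes a stereocentre bearing hydrogen, the amino group, N3 and C7. At the saddle point the reacting atoms form a ring of four atoms.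

The saddle point and the minima on both sides of it were optimised at B3LYP-D3(BJ)/def2-SVP in the gas phase; every other level enters as a single point on those geometries. Two questions are open. How far does the barrier move when the level is changed? How high is it at each level?

A convention comes before any energy: unless something else is named, an energy here is an electronic energy at B3LYP-D3(BJ)/def2-SVP in the gas phase, and a barrier is counted from the minimum at the reactant end of the path.

The shifts are taken in the order of the level names, beginning with the neighbour of the geometry's own level. According to the calculation, going from B3LYP-D3(BJ)/def2-SVP to B3LYP/def2-SVP//B3LYP-D3(BJ)/def2-SVP, in electronic energy in the gas phase, moves the barrier, counted from the minimum at the reactant end of the path, by 0.3 kcal/mol, which counts as about the same. For the next level the calculation finds that going from B3LYP-D3(BJ)/def2-SVP to ωB97M-V/def2-TZVP//B3LYP-D3(BJ)/def2-SVP, in electronic energy in the gas phase, moves the barrier, counted from the minimum at the reactant end of the path, by 0.6 kcal/mol, which counts as about the same.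

Now the barriers themselves, in the same order. At the geometry's own level the calculation gives a barrier of 36.8 kcal/mol in electronic energy above the minimum at the reactant end of the path at B3LYP-D3(BJ)/def2-SVP in the gas phase. The single point next to it gives a barrier of 36.4 kcal/mol in electronic energy above the minimum at the reactant end of the path at B3LYP/def2-SVP//B3LYP-D3(BJ)/def2-SVP in the gas phase. The remaining single point gives a barrier of 37.3 kcal/mol in electronic energy above the minimum at the reactant end of the path at ωB97M-V/def2-TZVP//B3LYP-D3(BJ)/def2-SVP in the gas phase.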